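Two bottles, two reacting atoms. In `C1CC[S:2]C1` the sulfur S2 sits in a five-membered ring of four carbons and the sulfur, and its only neighbours are two ring carbons. In `O=[N+]([O-])c1ccc([CH2:1][Cl:8])cc1` the reacting carbon C1 is a methylene carbon: it carries two hydrogens, the chlorine Cl8 and a benzene ring, and that ring has a nitro group on the carbon opposite. The sulfur ring and the nitro group are both still there on the right of the arrow. The whole reaction, with its labels, is `C1CC[S:2]C1.O=[N+]([O-])c1ccc([CH2:1][Cl:8])cc1>>O=[N+]([O-])c1ccc([CH2:1][S+:2]2CCCC2)cc1.[Cl-:8]`. The step drawn here, read from left to right, is a bimolecular alkylation of a sulfide by an alkyl halide to a sulfonium salt.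

Reading the arrow: S2-C1 forms and C1-Cl8 breaks. These are the only two bonds that change, and both are at C1. On the right, S2 has three carbon neighbours and a positive formal charge in `O=[N+]([O-])c1ccc(C[S+]2CCCC2)cc1`, and Cl8 stands alone as `[Cl-]`. Two molecules with no net charge go in; a cation and an anion come out.

What a synthetic chemist wants from the calculation is a walk along that path, with C1 as the atom to keep an eye on. Unless something else is named, an energy here is an electronic energy at B3LYP-D3(BJ)/ma-def2-SVP (with p functions on hydrogen) in a conductor-like polarizable continuum model of acetonitrile, and a barrier is counted from the complex of the two partners; the geometries were optimised in that medium too. The bond orders are of Wiberg's kind, in the IAO basis. Put a ruler on S2-C1 and C1-Cl8 on the way up. 24% into the stretch of the path in which the bonds change, the electronic energy at B3LYP-D3(BJ)/ma-def2-SVP (with p functions on hydrogen) in a conductor-like polarizable continuum model of acetonitrile stands at 8.8 kcal/mol above the complex of the two partners; S2-C1 is 2.78 Å long (bond order 0.15), C1-Cl8 is 2.20 Å long (0.63).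

The top of the climb is the next stop. Where on the way does the transition state lie? The transition state comes at 46% of the stretch of the path in which the bonds change. How far have the bond changes come there? Judged by how far the bond changes have come at the transition state, 48% on average (under 40% early, over 60% late), the transition state is central; the per cent of the stretch says where it lies on the way, which is another measure. The path's own barrier is an 11.2 kcal/mol barrier in electronic energy above the complex of the two partners at B3LYP-D3(BJ)/ma-def2-SVP (with p functions on hydrogen) in a conductor-like polarizable continuum model of acetonitrile. Beside it stands a 21.0 kcal/mol barrier in electronic energy above the complex of the two partners at ωB97M-V/def2-TZVP//B3LYP-D3(BJ)/ma-def2-SVP (with p functions on hydrogen) in a conductor-like polarizable continuum model of acetonitrile. The path has a single stage.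

Do the two bonds change together or one after the other? Along the path S2-C1 lags behind C1-Cl8. For the two bonds taken singly, C1-Cl8 reaches half of its change at 38% of the stretch of the path in which the bonds change, and S2-C1 reaches half of its change at 59% of that stretch.

Now go on past the transition state. The atoms to measure again are S2, C1 and Cl8. 73% into the stretch of the path in which the bonds change, the electronic energy at B3LYP-D3(BJ)/ma-def2-SVP (with p functions on hydrogen) in a conductor-like polarizable continuum model of acetonitrile stands at 7.7 kcal/mol above the complex of the two partners; S2-C1 is 2.27 Å long (bond order 0.63), C1-Cl8 is 2.72 Å long (0.13).

At 73% of that stretch the path is not yet at its end: the energy there lies 15.3 kcal/mol above the minimum at the product end of the path. For the step, the calculation gives a -7.6 kcal/mol reaction energy in electronic energy between the minima at the two ends of the path at B3LYP-D3(BJ)/ma-def2-SVP (with p functions on hydrogen) in a conductor-like polarizable continuum model of acetonitrile.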